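`Brc1ccc(-c2ccc[c:2]([N:8]=[N+:3]=[N-:9])[n:7]2)cc1>>Brc1ccc(-c2ccc[c:2]3[n:8][n:3][n:9][n:7]23)cc1`

`c1cc(-c2ccoc2)[n:7][c:2]([N:8]=[N+:3]=[N-:9])c1>>c1cc(-c2ccoc2)[n:7]2[n:9][n:3][n:8][c:2]2c1`

The pair shown is made of two reactions of a single class: each time, from left to right as drawn, an azide-tetrazole ring closure.

One group is exchanged between the two drawings: the 4-bromophenyl member carries a benzene ring with bromine opposite its point of attachment, and the 3-furyl member carries a furan ring joined through its third position. On the left-hand side of each reaction stands a pyridine ring with the ring nitrogen N7. The neighbouring ring carbon C2 bears an azide chain of three nitrogens: N8 is bonded to C2, N3 stands in the middle and N9 is the free end. The drawing puts a positive formal charge on N3 and a negative one on N9. On the right-hand side, N9 is bonded to N7. N7-N9 is the new bond, and it closes a five-membered ring of C2, N8, N3, N9 and N7, fused to the six-membered ring along C2-N7. Both formal charges are gone. C2-N8 gains double-bond character. In neither member does the drawing lose a bond between two atoms. The exchanged group stands on the ring carbon bonded to N7, on the side away from C2, on both sides of each reaction. That places it next to N7, an atom that has no bond to N9 on the left and carries the new bond on the right.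

At neither level is a structure relaxed again: reactants and products stand as optimised at B3LYP-D3(BJ)/def2-SVP; one definition serves both members: right-hand side less left-hand side, taken between the reactant and the product, each at its lowest located minimum; two reaction energies within 1.0 kcal/mol of each other are too close to call; otherwise the more negative one is named as the lower; what is compared throughout is the electronic reaction energy in the gas phase.

For the reaction energy at B3LYP-D3(BJ)/def2-SVP the calculation returns 3.4 kcal/mol for the 4-bromophenyl member and 0.0 kcal/mol for the 3-furyl member: the 3-furyl member is lower in reaction energy by 3.4 kcal/mol.

At B3LYP-D3(BJ)/def2-TZVP the reaction energy of the 4-bromophenyl member is 3.0 kcal/mol and that of the 3-furyl member 0.3 kcal/mol; the 3-furyl member's reaction energy is the lower of the two, by 2.7 kcal/mol.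

The difference, the 3-furyl member's reaction energy less the 4-bromophenyl member's, is what a formal exchange would cost or give: the 3-furyl member's reaction forwards together with the 4-bromophenyl member's backwards.

As the level changes, the 4-bromophenyl member's reaction energy shifts by -0.4 kcal/mol, the 3-furyl member's by +0.3 kcal/mol; that takes the difference from -3.4 kcal/mol to -2.7 kcal/mol: a change of 0.7 kcal/mol.

From 391 reactions of this class 447 pairs were formed and counted: the median sizes are 0.1 kcal/mol for the shift of a reaction energy and 0.1 kcal/mol for the change of a difference; in eight pairs out of ten the change stays at 0.3 kcal/mol or less; 162 pairs can be ranked at B3LYP-D3(BJ)/def2-SVP, and at B3LYP-D3(BJ)/def2-TZVP the ranking is unchanged in 153, reversed in none and lost, as too close, in 9; this pair is one of the pairs counted for the class.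

Given a further pair from this class, the difference at B3LYP-D3(BJ)/def2-TZVP can be put equal to the one at B3LYP-D3(BJ)/def2-SVP, a rule that is off by 0.3 kcal/mol or less eight times out of ten; the lower member stays the lower in 153 of 162 pairs that can be ranked; in this class one reaction energy alone shifts no more than a difference changes: 0.1 kcal/mol against 0.1 kcal/mol in the median; the counts compare one setting with the other and give no verdict on either level.

Held against that rule, this pair's difference changes by 0.7 kcal/mol, outside the rule's 0.3 kcal/mol; the ranking is the same both times: the 3-furyl member lies lower at B3LYP-D3(BJ)/def2-SVP and at B3LYP-D3(BJ)/def2-TZVP.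

How often such an estimate holds was counted on some computed cases of the class; for further cases it may hold less often.

On the same geometries the more reliable ωB97M-V/def2-TZVP gives reaction energies of -2.5 kcal/mol for the 4-bromophenyl member and -4.7 kcal/mol for the 3-furyl member. In electronic energy each step is therefore downhill, not uphill.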